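`CCC[C:6]1=[C:5](Cl)[CH2:4][S:7](=O)(=O)[CH2:8]1`

Note to self, start with what sits where: a chlorine on C5, a propyl chain on C6, two oxygens on S7, and plain methylene carbons at C4 and C8, all in `CCC[C:6]1=[C:5](Cl)[CH2:4][S:7](=O)(=O)[CH2:8]1>>CCC[C:6]([C:5](Cl)=[CH2:4])=[CH2:8].O=[S:7]=O`. As drawn, from left to right, this step is a cheletropic loss of sulfur dioxide from a 3-sulfolene to a diene.

The ring in the reactant has five atoms: C4, C5, C6, C8 and S7. S7 is the one atom in it that is not carbon, and it links the two methylene carbons. C5 and C6 share the ring's one double bond, so the ring carbons run C4, C5, C6, C8 as a chain of four that S7 closes. Each methylene carbon has two hydrogens and two ring neighbours: C4 is bonded to C5 and S7, C8 to C6 and S7. Neither C4 nor C8 bears any other substituent, so every group on this chain sits on the inner pair, C5 and C6. Those two groups differ, which makes the two sides of the ring different: the C4 side has the chlorine next to it, the C8 side the propyl chain.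

Two bonds break, both at sulfur: C4-S7 breaks and C8-S7 breaks. S7 leaves with its two oxygens as `O=S=O`. All three bonds of the carbon chain change: C4-C5 rises to a double bond, C6-C8 rises to a double bond, and C5-C6 drops to a single bond. The ring is gone in `[CH2:4]=[C:5](Cl)[C:6](=[CH2:8])CCC`, an open diene with C4 and C8 as its methylene ends, chlorine on C5 and the propyl chain on C6.

The geometries come from B3LYP-D3(BJ)/def2-SVP; the barriers, electronic energies in the gas phase, count from the reactant at its lowest located minimum. From B3LYP-D3(BJ)/def2-SVP to ωB97M-V/def2-TZVP this step's barrier goes from 23.0 kcal/mol to 36.0 kcal/mol: by +13.0 kcal/mol. That move has a median of +14.2 kcal/mol in its class (477 steps computed alike) and runs from +13.2 kcal/mol to +15.4 kcal/mol in eight of ten: this step lies under the lower end of that span. For a next step of this class computed alike: add the class's median to the barrier at B3LYP-D3(BJ)/def2-SVP and allow for 1.2 kcal/mol: so near the sum came to the barrier at ωB97M-V/def2-TZVP in eight of ten or more of these steps. Tried on this step: 37.2 kcal/mol expected, 36.0 kcal/mol found at ωB97M-V/def2-TZVP: off by 1.2 kcal/mol, inside the allowance.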